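The ketene `O=[C:5]=[CH2:1]` has a methylene end at C1, joined by a double bond to C5, and C5 carries the oxygen. The alkyne `C[Si](C)(C)[C:4]#[CH:9]` has a trimethylsilyl group on C4 and a single hydrogen on C9. On the product side stands one molecule, `C[Si](C)(C)[C:4]1=[CH:9][C:5](=O)[CH2:1]1`. As drawn, from left to right, this step is a [2+2] cycloaddition of a ketene with an alkyne to a cyclobutenone. Two new single bonds are drawn, and each joins a ketene carbon to an alkyne carbon. C1-C4 forms between the methylene carbon and the carbon that bears silicon. C5-C9 forms between the carbon that bears oxygen and the carbon that bears hydrogen. The drawing pairs the ends this way round, with the silyl group on the alkyne end that takes the methylene carbon. The product's ring has four carbons. No bond is cut outright. C1-C5 drops to a single bond. C9-C4, a triple bond in the alkyne, is a double bond in the product, and C5 is the ketone carbon of the ring.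

The level is B3LYP-D3(BJ)/def2-SVP in the gas phase, for geometries and harmonic frequencies too; in this class two molecules become one; both reaction energies are differences between the separate, relaxed molecules of the two sides, product side less reactant side; free energies are for ideal gases at 298.15 K, each species at 1 atm. In electronic energy the reaction energy is -34.6 kcal/mol, in free energy -19.0 kcal/mol: this step's correction comes to +15.6 kcal/mol. +12.0 kcal/mol is the entropy term by itself: two freely moving molecules have become one, which trades translation and rotation for vibration; the rest of the correction, +3.6 kcal/mol, is zero-point energy and thermal enthalpy. Over all 22,021 computed steps in which two molecules become one, whatever their class, none larger than 28 non-hydrogen atoms, the corrections centre on a median of +18.1 kcal/mol, with four in five between +16.1 kcal/mol and +19.7 kcal/mol; for a similar step of a class not counted here: add 18.1 kcal/mol to its electronic reaction energy; margin 2.0 kcal/mol. That count is mostly of cycloadditions, though, and a whole class of any kind can lie outside its margin, often at about 15 kcal/mol. Among 76 counted steps of this class the median correction is +15.9 kcal/mol; +15.0 kcal/mol to +17.3 kcal/mol holds four in five; this step's own correction lies inside that range. For a further step of the class: add 15.9 kcal/mol to its electronic reaction energy to obtain the one in free energy; margin 1.4 kcal/mol, as far as that range reaches from the median; the two margins come from how far the corrections scatter; the error of the level itself is in neither. This step by the coarser rule: -16.5 kcal/mol, against -19.0 kcal/mol from the calculation, a gap of 2.5 kcal/mol, outside that rule's margin of 2.0 kcal/mol. With the class's median instead, -34.6 kcal/mol plus 15.9 kcal/mol makes -18.7 kcal/mol, 0.3 kcal/mol away from the computed -19.0 kcal/mol, inside the class's margin of 1.4 kcal/mol; of the two the class's rule lands nearer.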